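The forecaster thought that a strong carbon-hydrogen bond of ethane would have to break with no prior activation. Let us put both molecules on the board. Partner A is `C[CH3:1]`, which bears C1 and H1, and partner B is `[H]/[N:7]=[CH:8]/[C:6](C)=[CH:4]/O`, which bears C4, C6, N7 and C8. C4-C1 forms, N7-H1 forms and C1-H1 breaks. In the same step N7-C8 drops to a single bond, C6-C8 rises to a double bond and C4-C6 drops to a single bond. The reacting atoms C1, H1, N7, C8, C6 and C4 form a ring of six atoms at the transition state.

Now we follow the forecaster around that ring. The forecaster judged that C4 would be a poor electrophile for the incoming alkyl carbon. The forecaster argued that the hydroxyl and methyl groups could not make up for these problems. The forecaster reasoned that these two difficulties would fix the barrier. For the geometry, the forecaster pictured H1 sitting midway between C1 and N7. C1-H1 and N7-H1 would then have equal lengths. The forecaster concluded that the transition state should be central, given that symmetric hydrogen position.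

With those expectations on the board, we turn to the calculation. Which pair of frontier orbitals stands closest? The gap from the HOMO of partner B to the LUMO of partner A at B3LYP-D3(BJ)/def2-SVP, 7.7 eV, is smaller than the gap from the HOMO of partner A to the LUMO of partner B at B3LYP-D3(BJ)/def2-SVP, 8.5 eV.

How high is the climb? We need our convention for energies here: barriers are counted from the complex of the two partners; unless something else is named they are given in electronic energy, in the gas phase, at ωB97M-V/def2-TZVP//B3LYP-D3(BJ)/def2-SVP. In the calculation, keeping the structures of the saddle point and of the minima on both sides as B3LYP-D3(BJ)/def2-SVP gave them, the barrier in electronic energy above the complex of the two partners in the gas phase is 42.2 kcal/mol at B3LYP-D3(BJ)/def2-SVP, 45.8 kcal/mol at M06-2X/def2-TZVP and 47.5 kcal/mol at ωB97M-V/def2-TZVP. The blind forecast of 50.0 kcal/mol for the barrier in electronic energy above the complex of the two partners at ωB97M-V/def2-TZVP//B3LYP-D3(BJ)/def2-SVP in the gas phase came out 2.5 kcal/mol too high.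

Over the whole step we write down a reaction energy of -12.7 kcal/mol in electronic energy between the minima at the two ends of the path at ωB97M-V/def2-TZVP//B3LYP-D3(BJ)/def2-SVP in the gas phase. The path runs in one stage.

Where does H1 stand at the saddle point? On the carbon side we begin with C1-H1 measuring 1.10 Å at the reactant end of the path, and the optimised saddle structure has C1-H1 measuring 1.55 Å at the transition state. The forecast of 1.35 Å for C1-H1 came out 0.20 Å too short.

On the nitrogen side the destination is N7-H1 measuring 1.01 Å at the product end of the path, and the saddle structure has N7-H1 measuring 1.18 Å at the transition state. The forecast of 1.35 Å for N7-H1 came out 0.17 Å too long.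

The new carbon-carbon contact comes next on the board, with C4-C1 measuring 2.43 Å and C4-C1 measuring 1.54 Å at the product end of the path.

Now we ask how far each bond has come, and for that we fix our terms: bond orders are Wiberg bond orders in the IAO basis and charges are IAO charges, at B3LYP-D3(BJ)/def2-SVP. Around the rest of the ring the saddle point shows an N7-C8 bond order of 1.41 at the transition state, a C6-C8 bond order of 1.40 and a C4-C6 bond order of 1.35. For the three bonds that form or break, we read progress along the path. C1-H1 has made 68% of its change in bond order. N7-H1 has made 64% of its change in bond order. C4-C1 has made 32% of its change in bond order. The three forming and breaking bonds have made 54% of their change in bond order on average, and the computed structure has a synchronicity of 0.79 at the transition state. The blind forecast that the transition state would be central holds: the saddle point is central.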